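The bonds to be made and broken are read from the labelled reaction `C[Si](C)(C)[c:5]1c(=O)o[cH:6][cH:1][cH:9]1.FC(F)[C:2]#[CH:7]>>C[Si](C)(C)[C@@:5]12C(=O)O[C@@H:6]([CH:1]=[CH:9]1)[CH:7]=[C:2]2C(F)F`. The step drawn here, read from left to right, is a Diels-Alder reaction of a 2-pyrone with an alkyne. Two bonds form, C5-C2 and C6-C7, and each joins a carbon of one reactant to a carbon of the other. No bond is broken outright. One reactant is a six-membered unsaturated lactone whose ring holds one oxygen atom and five carbons; from the carbonyl carbon round to the ring oxygen run C5, C9, C1 and C6, in that order, with double bonds drawn at C5-C9 and C1-C6. The trimethylsilyl group stands on C5, and C6 carries a hydrogen. The other reactant is a terminal alkyne with its triple bond at C2-C7; C2 carries the difluoromethyl group and C7 a hydrogen. The new bond C5-C2 joins the silyl-bearing carbon to the carbon with the difluoromethyl group, and the new bond C6-C7 joins the two reacting carbons that carry hydrogen. C5-C9 drops to a single bond, C1-C6 drops to a single bond, C9-C1 rises to a double bond, and C2-C7 drops to a double bond. The product side holds one bicyclic molecule. C5 and C6 are its bridgeheads, both drawn as stereocentres, and three two-atom bridges link them: the lactone unit, C9-C1 and C2-C7. The trimethylsilyl and difluoromethyl groups now stand on the neighbouring carbons C5 and C2. The geometries, the harmonic frequencies and the energies all come from one level, B3LYP-D3(BJ)/def2-SVP in the gas phase; each reaction energy is the difference between the separate, relaxed molecules of the two sides: what the product side has, less what the reactant side has; the class is one in which two molecules become one; each species counts as an ideal gas at 1 atm, 298.15 K. The electronic reaction energy of this step, -38.9 kcal/mol, becomes -20.0 kcal/mol in free energy: the correction amounts to +18.9 kcal/mol. The entropy term alone comes to +16.1 kcal/mol: the product is one molecule where two moved and turned freely, and that motion is now vibration; beside the entropy term stands +2.8 kcal/mol of zero-point energy and thermal enthalpy. Over 22,021 computed steps of every class in which two molecules become one (up to 28 non-hydrogen atoms), the middle one of the corrections is +18.1 kcal/mol; four in five stay between +16.1 kcal/mol and +19.7 kcal/mol; without a class to go by, the estimate is the electronic reaction energy plus 18.1 kcal/mol, give or take 2.0 kcal/mol. That margin comes from the classes counted, most of them cycloadditions, and does not hold for every class: many steps that join two molecules add only about 15 kcal/mol. The 389 steps counted for this class have their median correction at +18.1 kcal/mol, and four in five of the corrections lie between +16.6 kcal/mol and +18.9 kcal/mol; the step told here stands at the upper end of that range. The class's rule gives a further step's reaction energy in free energy as its electronic reaction energy plus 18.1 kcal/mol, give or take 1.5 kcal/mol, that range's farthest reach from its median; what the margin covers is the correction's spread, not the error of a reaction energy. Worked on this step, the rule by the count of molecules gives -20.8 kcal/mol; computed: -20.0 kcal/mol; 0.8 kcal/mol apart, inside the count's margin of 2.0 kcal/mol. The class's rule yields -38.9 kcal/mol plus 18.1 kcal/mol, that is -20.8 kcal/mol, and leaves 0.8 kcal/mol to the computed -20.0 kcal/mol: inside the class's margin of 1.5 kcal/mol; the two estimates are equally close.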